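What can be said about the barrier of a hydrogen shift before anything is computed for the molecule itself? The starting point is the drawing. The reactant `C#CC(=O)[C@H]1CN1` carries a terminal alkyne joined to a ketone carbon, and that carbon is joined to a stereocentre in a ring of three atoms: two carbons and one nitrogen. With labels it reads `C#CC(=O)[C@@H]1[NH:3][CH2:7]1`. N3 is the ring nitrogen and bears one hydrogen; C7 is the ring methylene carbon next to it, and H7 is one of the hydrogens on C7. In the product `C#CC(=O)[C@@H]1[NH2+:3][CH-:7]1` the ring is still closed and the side chain is drawn unchanged. N3 now bears two hydrogens and a formal positive charge, while C7 keeps one hydrogen and bears a formal negative charge. Two bonds change: N3-H7 forms and C7-H7 breaks. N3 and C7 are direct neighbours, so H7 moves between two bonded atoms, and the reacting atoms form a ring of three atoms at the saddle point.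

How high is the climb that turns a neutral molecule into one with two adjacent formal charges? An energy needs its convention: energies are given in electronic energy at ωB97M-V/def2-TZVP//B3LYP-D3(BJ)/def2-SVP in the gas phase, unless something else is named, and a barrier is counted from the minimum at the reactant end of the path. For this molecule the calculation finds a 68.7 kcal/mol barrier in electronic energy above the minimum at the reactant end of the path at ωB97M-V/def2-TZVP//B3LYP-D3(BJ)/def2-SVP in the gas phase. The product end of the path lies at a reaction energy of 50.6 kcal/mol in electronic energy between the minima at the two ends of the path at ωB97M-V/def2-TZVP//B3LYP-D3(BJ)/def2-SVP in the gas phase. As to where the saddle point stands along the path, the transition state is central.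

How much of this was within reach from related reactions alone? The comparison rests on a class card, whose definition and count come next. The members of the class share this much: N3-H7 forms, and C7-H7 breaks, from one reactant molecule, in the data set of Grambow, Pattanaik and Green, computed anew at B3LYP-D3(BJ)/def2-SVP. Nothing else is shared by rule. The numbers of the class are counted over 52 of the reactions of this class from the data set of Grambow, Pattanaik and Green that we have computed anew, drawn by lot, each with a path of our own that joins its two ends. The anchor is a median barrier of the class of 69.9 kcal/mol in electronic energy above the minimum at the reactant end of the path. Beside it stands a median reaction energy of the class of 50.1 kcal/mol in electronic energy. The median is a number of the class and is not this reaction's barrier. What figure does the card give for this one molecule? For the case at hand, the class card's estimate of 70.0 kcal/mol for the barrier in electronic energy above the minimum at the reactant end of the path at ωB97M-V/def2-TZVP//B3LYP-D3(BJ)/def2-SVP in the gas phase, made without this reaction, came out 1.3 kcal/mol too high. How reliable is such a figure over the reactions counted? The test of the card on itself yields a mean absolute error of 6.9 kcal/mol for the card's own estimate of the barrier in electronic energy (the median of the other members), each member left out in turn. In the same test, for 13% of the members the left-out estimate lies within two kcal/mol of the calculated barrier.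

What of the geometry at the saddle point? The card holds a median N3-H7 length of 1.18 Å at the transition states of the class and a median C7-H7 length of 1.39 Å, with a 90th-percentile C7-H7 length of 1.57 Å. For the forming bond, the class card's estimate of 1.18 Å for N3-H7 at the transition state, made without this reaction, came out exactly right. For the breaking bond, the class card's estimate of 1.39 Å for C7-H7 at the transition state, made without this reaction, came out 0.01 Å too long. The optimised saddle point of this molecule has N3-H7 at 1.18 Å and C7-H7 at 1.38 Å at the transition state.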